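`COC(=O)c1ccc([S@@:9](=O)[O:6][CH2:8][CH:4]=[CH2:2])cc1`

Here are the bonds to make and break, C2-S9 and C8-O6, in the reaction as drawn: `COC(=O)c1ccc([S@@:9](=O)[O:6][CH2:8][CH:4]=[CH2:2])cc1>>COC(=O)c1ccc([S@:9](=O)([CH2:2][CH:4]=[CH2:8])=[O:6])cc1`. The step drawn here, read from left to right, is a [2,3] rearrangement of an allyl sulfinate to an allyl sulfone.

What do you have on the left? A methyl benzoate, and on the ring carbon para to the ester group sits sulfur, S9. S9 carries that benzene ring, an oxygen joined by a double bond, and O6 joined by a single bond. O6 in turn carries the allyl chain: C8 is a methylene group, C4 bears one hydrogen, and C2 is the methylene end of the carbon-carbon double bond.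

And on the right? The benzene ring with its ester group is now part of a sulfone: S9 carries the ring, two oxygens joined by double bonds, and the methylene carbon C2. From C2 the chain runs through C4 to C8, the new methylene end of the carbon-carbon double bond.

Which bonds are new, and which are gone? C2-S9 forms, and C8-O6 breaks. C2-C4 drops to a single bond. C4-C8 rises to a double bond. O6-S9 rises to a double bond, and O6 ends up bound to S9 alone.

How do the reacting atoms look from close up? S9 has three neighbours on the left and four on the right. C8 has oxygen as a neighbour on the left and only C4 as its heavy neighbour on the right. C2 has only C4 as its heavy neighbour on the left and sulfur beside C4 on the right.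

Only the level of the energy changes: the geometries are those of B3LYP-D3(BJ)/def2-SVP; the energies are electronic, in the gas phase; reaction energies are differences between the reactant and the product, each at its lowest located minimum. This step's reaction energy reads -9.6 kcal/mol at M06-2X/def2-TZVP and -11.7 kcal/mol at ωB97M-V/def2-TZVP; the shift is -2.1 kcal/mol. Within the class, over 97 counted steps, shifts run from -2.4 kcal/mol to -1.8 kcal/mol in eight cases of ten, with a median of -2.1 kcal/mol; this step is among those counted and lies inside that span. For a further step in this class, its reaction energy at M06-2X/def2-TZVP less 2.1 kcal/mol stands for the one at ωB97M-V/def2-TZVP, with a margin of 0.3 kcal/mol, that span's farthest reach from its median; the margin is on the shift between the two levels alone, not on how accurate either level is. Worked on this step, -9.6 kcal/mol less 2.1 kcal/mol makes -11.7 kcal/mol: the value at ωB97M-V/def2-TZVP, to the tenth.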